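In `C/[CH:2]=[S+:7]/[O-:3]`, C2 carries a methyl group and is doubly bonded to S7, which bears a formal positive charge and the negatively charged O3. In `[CH2:8]=[CH:4]OC`, the methoxy group sits on C4, and C8 is the methylene end of the double bond. The new bonds are C2-C4 and O3-C8. C2-S7 drops to a single bond, and C4-C8 drops to a single bond. The product `CO[C@H:4]1[CH2:8][O:3][S:7][C@H:2]1C` is a five-membered ring that runs through C2, S7, O3, C8 and C4.

The forecaster reasoned that the methoxy group would make C8 the nucleophilic terminus of the alkene. The forecaster thought that C4 would best carry developing positive charge. The forecaster judged C2 to be the electrophilic end of the dipole. Joining C2 to C4 should therefore pair that atom with the less nucleophilic alkene carbon. The forecaster inferred the height of the barrier from this imperfect polar match. For the reaction energy, the forecaster pictured two pi bonds traded for a carbon-carbon and a carbon-oxygen sigma bond. Relief of the charge separation in the dipole should add to that gain. The remaining sulfur-oxygen single bond might offset some of it. The forecaster concluded that the step should run clearly downhill.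

What follows is electronic energy at ωB97M-V/def2-TZVP on geometries from B3LYP-D3(BJ)/def2-SVP in the gas phase wherever nothing else is named, with each barrier counted from the separated molecules. The calculation finds a barrier in electronic energy above the separated molecules at ωB97M-V/def2-TZVP//B3LYP-D3(BJ)/def2-SVP in the gas phase that comes to 25.7 kcal/mol for the step. The blind forecast of 16.0 kcal/mol for the barrier in electronic energy above the separated molecules at ωB97M-V/def2-TZVP//B3LYP-D3(BJ)/def2-SVP in the gas phase lies 9.7 kcal/mol under the calculated value. The balance between the two sides of the step is a -29.9 kcal/mol reaction energy in electronic energy between the separate, relaxed molecules of the two sides at ωB97M-V/def2-TZVP//B3LYP-D3(BJ)/def2-SVP in the gas phase. The blind forecast of -30.0 kcal/mol for the reaction energy in electronic energy between the separate, relaxed molecules of the two sides at ωB97M-V/def2-TZVP//B3LYP-D3(BJ)/def2-SVP in the gas phase lies 0.1 kcal/mol under the calculated value and counts as a hit.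

The saddle point can also be quoted in other kinds of energy. Zero-point energy is the vibrational energy that a molecule retains even at absolute zero. Including it brings a barrier in electronic energy with zero-point energy above the separated molecules at ωB97M-V/def2-TZVP//B3LYP-D3(BJ)/def2-SVP in the gas phase that comes to 26.9 kcal/mol. Enthalpy comes next, as a barrier in enthalpy above the separated molecules at ωB97M-V/def2-TZVP//B3LYP-D3(BJ)/def2-SVP in the gas phase that comes to 26.2 kcal/mol. Passing to free energy yields a barrier in free energy (harmonic, 1 atm) above the separated molecules at ωB97M-V/def2-TZVP//B3LYP-D3(BJ)/def2-SVP in the gas phase that comes to 39.2 kcal/mol. A different treatment of the low modes gives a barrier in free energy (low modes after Grimme, 1 atm) above the separated molecules at ωB97M-V/def2-TZVP//B3LYP-D3(BJ)/def2-SVP in the gas phase that comes to 39.6 kcal/mol. The standard state comes at the end of this series, with a barrier in free energy (harmonic, 1 M) above the separated molecules at ωB97M-V/def2-TZVP//B3LYP-D3(BJ)/def2-SVP in the gas phase that comes to 37.3 kcal/mol and a barrier in free energy (low modes after Grimme, 1 M) above the separated molecules at ωB97M-V/def2-TZVP//B3LYP-D3(BJ)/def2-SVP in the gas phase that comes to 37.7 kcal/mol.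

A separate question concerns the level of theory applied to the same structures. Keeping the structures of the saddle point and of the minima on both sides as B3LYP-D3(BJ)/def2-SVP gave them, the barrier in electronic energy above the separated molecules in the gas phase is 14.2 kcal/mol at B3LYP-D3(BJ)/def2-SVP, 22.7 kcal/mol at B3LYP-D3(BJ)/def2-TZVP, 18.7 kcal/mol at M06-2X/6-311+G(d,p), 25.2 kcal/mol at M06-2X/def2-TZVP and 25.7 kcal/mol at ωB97M-V/def2-TZVP. Each of these values can be set beside the level of the geometry itself. Set against B3LYP-D3(BJ)/def2-SVP, B3LYP-D3(BJ)/def2-TZVP//B3LYP-D3(BJ)/def2-SVP raises the barrier, counted from the separated molecules, by 8.5 kcal/mol, both in electronic energy in the gas phase. In the same comparison, set against B3LYP-D3(BJ)/def2-SVP, M06-2X/6-311+G(d,p)//B3LYP-D3(BJ)/def2-SVP raises the barrier, counted from the separated molecules, by 4.5 kcal/mol, both in electronic energy in the gas phase. Likewise, set against B3LYP-D3(BJ)/def2-SVP, M06-2X/def2-TZVP//B3LYP-D3(BJ)/def2-SVP raises the barrier, counted from the separated molecules, by 10.9 kcal/mol, both in electronic energy in the gas phase.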